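Let's put the step on the board and read it slowly: `Br[C:7]#[N+:4][O-:6].c1coc([C:3]2=[CH:9]CCC2)c1>>Br[C:7]1=[N:4][O:6][C@@H:9]2CCC[C@:3]12c1ccco1`.

On the left, the bromine sits on C7, C7 is bonded to N4, and N4 is bonded to O6; as drawn, N4 carries the formal positive charge and O6 the formal negative one. In the other molecule, C3 carries the furan ring and belongs to a five-membered carbon ring, where it is doubly bonded to C9, and C9 bears one hydrogen. Across the arrow, C7-C3 forms and O6-C9 forms, while C3-C9 drops to a single bond and C7-N4 drops from a triple to a double bond. The bromine stays on C7 and the furan ring stays on C3, which ends up bonded to four carbons. The product has a new five-membered ring made of C7, N4, O6, C9 and C3, and it shares C3 and C9 with the carbon ring.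

The step drawn here, read from left to right, is a 1,3-dipolar cycloaddition of a nitrile oxide to an alkene.

We have the saddle point and the minima on both sides as optimised at B3LYP-D3(BJ)/def2-SVP, and each of the other levels is a single point on those structures. How high does the saddle point stand? How far does that number differ from one level to the next? And what does the step release at each level?

Unless something else is named, an energy here is an electronic energy at B3LYP-D3(BJ)/def2-SVP in the gas phase and a barrier is counted from the separated molecules.

Let's take the shifts first, one level at a time. To begin, going from B3LYP-D3(BJ)/def2-SVP to M06-2X/def2-TZVP//B3LYP-D3(BJ)/def2-SVP, in electronic energy in the gas phase, raises the barrier, counted from the separated molecules, by 8.6 kcal/mol. Next, going from B3LYP-D3(BJ)/def2-SVP to PBE0-D3(BJ)/def2-TZVP//B3LYP-D3(BJ)/def2-SVP, in electronic energy in the gas phase, raises the barrier, counted from the separated molecules, by 3.2 kcal/mol. Then, going from B3LYP-D3(BJ)/def2-SVP to ωB97M-V/def2-TZVP//B3LYP-D3(BJ)/def2-SVP, in electronic energy in the gas phase, raises the barrier, counted from the separated molecules, by 4.7 kcal/mol. Finally, going from B3LYP-D3(BJ)/def2-SVP to ωB97X-D/def2-SVP//B3LYP-D3(BJ)/def2-SVP, in electronic energy in the gas phase, raises the barrier, counted from the separated molecules, by 4.6 kcal/mol.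

Now we can write the barriers themselves on the board, in the same order of levels. In the calculation, one set of structures, the saddle point and the minima on both sides as optimised at B3LYP-D3(BJ)/def2-SVP, gives a barrier in electronic energy above the separated molecules in the gas phase of 5.1 kcal/mol at B3LYP-D3(BJ)/def2-SVP, 13.7 kcal/mol at M06-2X/def2-TZVP, 8.3 kcal/mol at PBE0-D3(BJ)/def2-TZVP, 9.8 kcal/mol at ωB97M-V/def2-TZVP and 9.7 kcal/mol at ωB97X-D/def2-SVP.

That leaves the two ends of the arrow, and we go through the levels once more. The step starts with a reaction energy of -48.9 kcal/mol between the separate, relaxed molecules of the two sides, in electronic energy at B3LYP-D3(BJ)/def2-SVP in the gas phase. Next on the board stands a reaction energy of -52.5 kcal/mol between the separate, relaxed molecules of the two sides, in electronic energy at M06-2X/def2-TZVP//B3LYP-D3(BJ)/def2-SVP in the gas phase, then a reaction energy of -52.4 kcal/mol between the separate, relaxed molecules of the two sides, in electronic energy at PBE0-D3(BJ)/def2-TZVP//B3LYP-D3(BJ)/def2-SVP in the gas phase. The list closes with a reaction energy of -57.6 kcal/mol between the separate, relaxed molecules of the two sides, in electronic energy at ωB97M-V/def2-TZVP//B3LYP-D3(BJ)/def2-SVP in the gas phase and a reaction energy of -55.4 kcal/mol between the separate, relaxed molecules of the two sides, in electronic energy at ωB97X-D/def2-SVP//B3LYP-D3(BJ)/def2-SVP in the gas phase.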